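Which number is "the barrier" of this step, when one saddle point seems to carry several?

Start with the bonds. Two have to be made in `C=[C:8]=[O:3].O=[C:7]=[CH:6]c1cccs1>>C=[C:8]1[O:3][C:7](=O)[C@H:6]1c1cccs1`: C6-C8 and C7-O3. C6-C7 drops to a single bond, and C8-O3 drops to a single bond; each is drawn double on the left. C6 carries the thiophene ring and one hydrogen, and C7 keeps its other oxygen as a carbonyl group. C8 keeps its methylene end as a double bond outside the new ring. The product `C=C1OC(=O)[C@H]1c1cccs1` holds a four-membered ring. As drawn, from left to right, this step is a [2+2] cycloaddition of two ketenes to a 4-alkylidene beta-lactone (the diketene type).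

Now your question can be split into parts. How high is the saddle point between these structures? From which starting point is that height counted? And how far does the number move when the same geometries are taken to another method?

We need a convention before any number: unless something else is named, an energy here is an electronic energy at ωB97M-V/def2-TZVP on geometries from B3LYP-D3(BJ)/def2-SVP in the gas phase and a barrier is counted from the separated molecules. On that footing, the calculation gives a 21.2 kcal/mol barrier at ωB97M-V/def2-TZVP//B3LYP-D3(BJ)/def2-SVP in the gas phase, in electronic energy, above the separated molecules.

That count starts from two molecules with nothing between them. The same saddle point also carries a 25.5 kcal/mol barrier at ωB97M-V/def2-TZVP//B3LYP-D3(BJ)/def2-SVP in the gas phase, in electronic energy, above the complex of the two partners.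

The two zeros can also be set side by side at the level of the geometries. Counted from the complex of the two partners the barrier in electronic energy at B3LYP-D3(BJ)/def2-SVP in the gas phase is 5.5 kcal/mol higher than counted from the separated molecules. One caution: in a basis of this size each partner borrows the other's basis functions once the two are close, which lowers the complex and the transition state by a few kcal/mol against the separated molecules (basis-set superposition).

Next, keep the structures as they are and change only the method. On the geometries optimised at B3LYP-D3(BJ)/def2-SVP, the saddle point's and those of the minima on both sides, the barrier in electronic energy above the separated molecules in the gas phase comes to 20.4 kcal/mol at B3LYP-D3(BJ)/def2-SVP, 18.5 kcal/mol at B3LYP-D3(BJ)/6-31G(d), 17.8 kcal/mol at PBE0-D3(BJ)/def2-SVP, 21.9 kcal/mol at ωB97X-D/6-311+G(d,p) and 21.2 kcal/mol at ωB97M-V/def2-TZVP.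

Now take the methods one at a time, each against the level of the geometries. To begin with, going from B3LYP-D3(BJ)/def2-SVP to B3LYP-D3(BJ)/6-31G(d)//B3LYP-D3(BJ)/def2-SVP, in electronic energy in the gas phase, lowers the barrier, counted from the separated molecules, by 1.9 kcal/mol. In the same way, going from B3LYP-D3(BJ)/def2-SVP to PBE0-D3(BJ)/def2-SVP//B3LYP-D3(BJ)/def2-SVP, in electronic energy in the gas phase, lowers the barrier, counted from the separated molecules, by 2.6 kcal/mol. And going from B3LYP-D3(BJ)/def2-SVP to ωB97X-D/6-311+G(d,p)//B3LYP-D3(BJ)/def2-SVP, in electronic energy in the gas phase, raises the barrier, counted from the separated molecules, by 1.5 kcal/mol.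

Where does the step lead? The path has a reaction energy of -19.5 kcal/mol at B3LYP-D3(BJ)/def2-SVP in the gas phase, in electronic energy, between the minima at the two ends of the path. The step closes with a reaction energy of -21.9 kcal/mol at ωB97M-V/def2-TZVP//B3LYP-D3(BJ)/def2-SVP in the gas phase, in electronic energy, between the minima at the two ends of the path.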